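`C/[N:4]=[N+:3](\C)[N-:7]C(=O)C(F)(F)F.C[C:1]#[CH:9]>>C[N:4]1[N:3](C)[N:7](C(=O)C(F)(F)F)[CH:9]=[C:1]1C`

`CC(=O)[N-:7]/[N+:3](C)=[N:4]/C.C[C:1]#[CH:9]>>CC(=O)[N:7]1[N:3](C)[N:4](C)[C:1](C)=[CH:9]1`

The two reactions shown share their class: either one, taken from left to right as drawn, is a 1,3-dipolar cycloaddition of an azimine to an alkyne.

Same in both: the alkyne on the left, with a methyl group on C1 and a hydrogen on C9, and the azimine chain of N4, N3 and N7, with a methyl group each on N4 and N3. N4 is doubly bonded to N3, N3 bears the formal plus charge and N7 the formal minus charge. On the right of each reaction stands one molecule, a ring of five atoms running N4, N3, N7, C9, C1, with no formal charges left. The right-hand side has two bonds that the left-hand side lacks: N4-C1 forms and N7-C9 forms. N4-N3 drops to a single bond. C1-C9, a triple bond on the left, is the ring's double bond on the right. No bond breaks outright as drawn. What differs is the acyl group on N7: its carbonyl carbon carries a trifluoromethyl group in the trifluoroacetyl member and a methyl group in the acetyl member. The acyl group sits directly on N7, an atom that takes a new bond, on both sides of each reaction; on the right N7 stands in the ring between C9 and N3. The carbon carrying the three fluorines in the trifluoroacetyl member, and the three hydrogens in the acetyl member, lies two bonds out from N7.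

The level B3LYP-D3(BJ)/def2-SVP and electronic energy are common to the four reaction energies; lower means further towards the negative; at 1.0 kcal/mol or less apart, two reaction energies are too close to call; in the solvent model no structure is relaxed again: reactants and products stand as optimised in the gas phase; for both members the reaction energy is taken between the separate, relaxed molecules of the two sides, right-hand side less left-hand side.

In the gas phase the reaction energy of the trifluoroacetyl member is -62.4 kcal/mol and that of the acetyl member -66.1 kcal/mol; the difference comes to 3.7 kcal/mol, and the lower value belongs to the acetyl member.

For the reaction energy in a conductor-like polarizable continuum model of toluene the calculation returns -57.7 kcal/mol for the trifluoroacetyl member and -62.3 kcal/mol for the acetyl member; the acetyl member's reaction energy is the lower of the two, by 4.6 kcal/mol.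

The difference, the acetyl member's reaction energy less the trifluoroacetyl member's, is what a formal exchange would cost or give: the acetyl member's reaction forwards together with the trifluoroacetyl member's backwards.

Between the gas phase and the conductor-like model of toluene the shifts in reaction energy are +4.7 kcal/mol for the trifluoroacetyl member, +3.8 kcal/mol for the acetyl member; with its sign, the difference is -3.7 kcal/mol before and -4.6 kcal/mol after the change, 0.9 kcal/mol apart.

For this class the count runs over 570 pairs, which draw on 377 reactions: the median sizes are 3.7 kcal/mol for the shift of a reaction energy and 0.8 kcal/mol for the change of a difference; in eight pairs out of ten the change stays at 1.7 kcal/mol or less; 447 pairs can be ranked in the gas phase, and in the conductor-like model of toluene the ranking is unchanged in 423, reversed in none and lost, as too close, in 24; this pair was itself counted.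

Looking ahead to the next pair of this class, the difference in the gas phase serves as the estimate in the conductor-like model of toluene, to within 1.7 kcal/mol eight times out of ten; in 423 of the 447 ranked pairs the lower member stays the same; the 0.8 kcal/mol of a difference compares with 3.7 kcal/mol for a reaction energy on its own: at least double; the accuracy of the continuum model is not what these counts test.

For this pair the rule is off by 0.9 kcal/mol, a miss within the 1.7 kcal/mol that covers eight pairs in ten; in the gas phase as in the conductor-like model of toluene, the lower reaction energy belongs to the acetyl member.

How often such an estimate holds was counted on some computed cases of the class; for further cases it may hold less often.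

With the geometries unchanged, a better level, ωB97M-V/def2-TZVP, gives gas-phase reaction energies of -59.7 kcal/mol for the trifluoroacetyl member and -64.5 kcal/mol for the acetyl member.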